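`C[C@@H:5]1[CH:6]=[C:8](Oc2ccccc2)[CH2:4][S:3]1(=O)=O`

A: The methyl group sits on C5 and the phenoxy group on C8 in `C[C@@H:5]1[CH:6]=[C:8](Oc2ccccc2)[CH2:4][S:3]1(=O)=O>>C/[CH:5]=[CH:6]\[C:8](Oc1ccccc1)=[CH2:4].O=[S:3]=O`.

B: Walk me round the ring on the left.

A: It has five members, in the order S3, C5, C6, C8, C4, and C4 is bonded back to S3. S3 carries two oxygens as a sulfonyl group and stands between C5 and C4. C5 bears the methyl group and one hydrogen, and it is a stereocentre. C6 bears one hydrogen and is doubly bonded to C8. C8 bears the oxygen of the phenoxy group and no hydrogen. C4 is a methylene group.

B: So the two carbons on sulfur differ as drawn?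

A: Yes. C5 has the methyl group, and C4 has two hydrogens. C8 sits one bond from C4 and two bonds from C5.

B: What has to happen to reach the right-hand side?

A: Sulfur leaves with both its oxygens, as sulfur dioxide. C5-S3 breaks and C4-S3 breaks, so the ring is gone.

B: And the carbon chain left behind?

A: It has four carbons in a row: C5, C6, C8, C4. C5-C6 rises to a double bond, C8-C4 rises to a double bond, and C6-C8 drops to a single bond. The result is a diene. C4 is its methylene end, C5 carries the methyl group at the other end, and the phenoxy group stays on C8, an inner carbon.

B: Does the drawn diene have a set geometry?

A: Yes. Across C5-C6 the methyl group and C8 stand cis as drawn, and the stereocentre at C5 is gone.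

B: How high is the barrier for this step?

A: Each number in a solvent rests on single points at the gas-phase geometries, in electronic energy at B3LYP-D3(BJ)/def2-SVP, and is set against the gas phase; the barrier is counted from the minimum at the reactant end of the path; up to 0.5 kcal/mol counts as about the same. The calculation finds a barrier of 20.6 kcal/mol in the gas phase.

B: With the conductor-like model, acetonitrile raises the barrier by 0.7 kcal/mol; toluene raises it by 0.5 kcal/mol: the second counts as about the same as in the gas phase. With SMD, acetonitrile raises the barrier by 0.6 kcal/mol; toluene raises it by 0.3 kcal/mol: the second counts as about the same as in the gas phase.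

A: For each solvent the two continuum models, the conductor-like one and SMD, give barriers within 0.5 kcal/mol of each other. Charges are IAO charges.

B: The labelled atoms are S3, C4, C5, C6 and C8 as drawn: C5-S3 and C4-S3 break, C5-C6 and C8-C4 each rise to a double bond, and C6-C8 drops to a single bond.

A: Signs aside, the labelled atoms bear 0.59 e less charge at the transition state than at the reactant end of the path. Of every 100 steps computed alike whose labelled atoms bear over 0.10 e less charge, signs aside, at the transition state, acetonitrile in the conductor-like model lowers the barrier in 31, leaves it about the same in 35 and raises it in 34: this step is one of the 34 with the higher barrier; in SMD acetonitrile raises this step's barrier. On the same geometries the more reliable ωB97M-V/def2-TZVP gives this step a gas-phase barrier of 35.6 kcal/mol.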